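Here is what we have on the board: `C[C@H:4]1[CH:3]=[C:8](C(=O)C(F)(F)F)[CH2:1][S:9]1(=O)=O>>C/[CH:4]=[CH:3]/[C:8](C(=O)C(F)(F)F)=[CH2:1].O=[S:9]=O`. The forecaster thought first of one transition state in which sulfur dioxide would depart and the ring double bond would migrate. The step drawn here, read from left to right, is a cheletropic loss of sulfur dioxide from a 3-sulfolene to a diene.

Let us take our time and read the drawing. The ring on the left has five atoms: S9, C4, C3, C8 and C1. C4 bears a methyl group, C8 bears the trifluoroacetyl group, C1 is a methylene, and S9 carries two oxygens. C4-S9 breaks and C1-S9 breaks. C3-C8 drops to a single bond. C4-C3 rises to a double bond, and C8-C1 rises to a double bond.

Now we follow the forecaster with only these structures in hand. The forecaster reasoned that the methyl group on C4 would stabilize any partial radical or cationic character at that carbon. It expected C4-S9 to be the more advanced of the two breaking bonds and the longer one at the transition state. The forecaster argued that the trifluoroacetyl group would pull electron density from the developing double bond between C8 and C1. It thought that this pull would slightly disfavor progress in C1-S9. It pictured both carbon-sulfur bonds stretched past their lengths in the ring. The forecaster judged that stretching two bonds to sulfur at once would be the main cost of the barrier. It concluded that the transition state should be central between the ring and the two fragments.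

Now we turn to the calculation, beginning with the bond to the methyl-bearing carbon. The calculation has C4-S9 measuring 1.86 Å at the reactant end of the path and C4-S9 measuring 2.47 Å at the transition state. The forecast of 2.55 Å for C4-S9 is 0.08 Å longer than the calculated value and counts as a hit.

Next we take the bond to the ring methylene. Here we read C1-S9 measuring 1.84 Å at the reactant end of the path and C1-S9 measuring 2.20 Å at the transition state. The forecast of 2.35 Å for C1-S9 is 0.15 Å longer than the calculated value and counts as a hit. Side by side on the board, C1-S9 at the transition state, 2.20 Å, is shorter than C4-S9, 2.47 Å.

Lengths are one measure, and we want a second one for how far the bonds have come. For that purpose, charges are IAO charges and bond orders are Wiberg bond orders in the IAO basis, at B3LYP-D3(BJ)/def2-SVP. The two bonds to sulfur show a bond order of 0.26 for C4-S9 at the transition state and a bond order of 0.41 for C1-S9. C4-S9 stands at 66% of its change in bond order, and C1-S9 stands at 45% of its change in bond order. At the transition state, C4-S9 is further along than C1-S9.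

Now the carbon skeleton, where three bonds change their order. There we find a bond order of 1.43 for C4-C3 at the transition state, a bond order of 1.31 for C8-C1 and a bond order of 1.39 for C3-C8.

We also look at sulfur, the atom that both breaking bonds share. It appears as S9 with a charge of 1.90 e at the reactant end of the path and S9 with a charge of 1.52 e at the transition state.

Taking the two breaking bonds as a pair, the two breaking bonds have made 56% of their change in bond order on average, and the calculation adds a synchronicity of 0.81 at the transition state. The blind forecast that the transition state would be central holds: this is a central transition state. Along the path the bonds change in one stage.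

What remains on the board is the energy of the step. What follows is free energy (harmonic, 1 atm) at ωB97M-V/def2-TZVP on geometries from B3LYP-D3(BJ)/def2-SVP in the gas phase wherever nothing else is named, with each barrier counted from the minimum at the reactant end of the path. Between the two ends we write down a 6.8 kcal/mol reaction energy in free energy (harmonic, 1 atm) between the minima at the two ends of the path at ωB97M-V/def2-TZVP//B3LYP-D3(BJ)/def2-SVP in the gas phase. For the climb itself the calculation arrives at a barrier of 28.8 kcal/mol in free energy (harmonic, 1 atm) above the minimum at the reactant end of the path at ωB97M-V/def2-TZVP//B3LYP-D3(BJ)/def2-SVP in the gas phase. The blind forecast of 31.0 kcal/mol for the barrier in free energy (harmonic, 1 atm) above the minimum at the reactant end of the path at ωB97M-V/def2-TZVP//B3LYP-D3(BJ)/def2-SVP in the gas phase lies 2.2 kcal/mol over the calculated value.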